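Consider the step `CS(=O)(=O)[N:2]=[N+:3]=[N-:7].C1CC([CH:1]=[CH2:9])C1>>CS(=O)(=O)[N:2]1[N:3]=[N:7][CH2:9][C@@H:1]1C1CCC1`. The structures as drawn place the substituents unevenly. N2, the nitrogen at one end of the azide chain, carries a methylsulfonyl group, N3 stands in the middle of the chain, and N7, at the other end, is bare. On the alkene, C1 bears a ring of four carbons, while C9 is a methylene end. Partner A is `CS(=O)(=O)[N:2]=[N+:3]=[N-:7]`, which bears N2, N3 and N7, and partner B is `[CH2:9]=[CH:1]C1CCC1`, which bears C1 and C9. The step drawn here, read from left to right, is a 1,3-dipolar cycloaddition of an azide to an alkene.

Reading across the arrow, two bonds form, N2-C1 and N7-C9, and they close a ring of five atoms: N2, N3, N7, C9 and C1. C1-C9 drops to a single bond, and N2-N3 drops to a single bond. The sulfonyl group stays on N2 and the four-carbon ring stays on C1 in the product. What the drawing leaves open is the shape of the saddle point between these two ends, the direction in which electrons move, and the height of the climb.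

How long are the two new bonds at that point? The optimised structure has N2-C1 at 2.23 Å and N7-C9 at 2.11 Å at the transition state. At the other end of the path, the product has N2-C1 at 1.49 Å at the product end of the path and N7-C9 at 1.48 Å. By bond order is meant the Wiberg bond order in the IAO basis, by charge the IAO charge, at B3LYP-D3(BJ)/def2-SVP. How far has each new bond come in these terms? The structure shows N2-C1 with a bond order of 0.27 at the transition state and N7-C9 with a bond order of 0.38. N2-C1 stands at 28% of its change in bond order, and N7-C9 stands at 38% of its change in bond order. The two forming bonds have made 33% of their change in bond order on average, and the saddle point is early. The calculation also assigns a synchronicity of 0.85 at the transition state, and along the path the bonds change in one stage. What of the bonds inside the two partners? The same structure has N2-N3 with a bond order of 1.35 at the transition state, C1-C9 with a bond order of 1.54 and N3-N7 with a bond order of 2.13.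

Which partner gives electrons on the way to this point? Partner B has given up 0.15 e of charge at the transition state, and partner A has taken up 0.15 e of charge at the transition state. In the frontier orbitals, the gap from the HOMO of partner B to the LUMO of partner A at B3LYP-D3(BJ)/def2-SVP, 4.8 eV, is smaller than the gap from the HOMO of partner A to the LUMO of partner B at B3LYP-D3(BJ)/def2-SVP, 8.6 eV.

Now the energies. Unless the sentence names something else, read every energy as free energy (harmonic, 1 atm) at B3LYP-D3(BJ)/def2-TZVP on geometries from B3LYP-D3(BJ)/def2-SVP in the gas phase and every barrier as measured from the complex of the two partners. How high is the barrier? The calculation arrives at a 21.1 kcal/mol barrier at B3LYP-D3(BJ)/def2-TZVP//B3LYP-D3(BJ)/def2-SVP in the gas phase, in free energy (harmonic, 1 atm), above the complex of the two partners. What does it cost, in electronic energy, to bend each partner into shape, and what do the bent partners get back from their contact? The 24.8 kcal/mol of electronic energy to distort partner A, the 7.5 kcal/mol of electronic energy to distort partner B and the electronic interaction energy of -21.6 kcal/mol between them add up to the barrier of 10.7 kcal/mol in electronic energy above the separated molecules at B3LYP-D3(BJ)/def2-SVP in the gas phase. Where does the step end? The path closes with a reaction energy of -10.9 kcal/mol at B3LYP-D3(BJ)/def2-TZVP//B3LYP-D3(BJ)/def2-SVP in the gas phase, in free energy (harmonic, 1 atm), between the minima at the two ends of the path. For steps of this kind the more reliable ωB97M-V/def2-TZVP puts the reaction energy about 11 kcal/mol lower than B3LYP-D3(BJ)/def2-TZVP does, which would make it about -22 kcal/mol in free energy for this step. For steps much like this one ωB97M-V/def2-TZVP puts the barrier above the complex of the two partners about 3 kcal/mol higher than B3LYP-D3(BJ)/def2-TZVP does.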